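Exam question: in the step `C[B:1](C)[CH2:4]/[CH:7]=[CH:6]/c1ccccc1F>>C[B:1](C)[C@@H:6](c1ccccc1F)[CH:7]=[CH2:4]`, which bonds are made and broken, and how does this step stand in its class?

As drawn, from left to right, this step is a 1,3-borotropic shift of an allylboron compound.

B1-C6 has to be made and B1-C4 has to be broken. The reactant, `C[B:1](C)[CH2:4]/[CH:7]=[CH:6]/c1ccccc1F`, has a boron atom, B1, with three carbon partners: two methyl groups and the methylene carbon C4 of a three-carbon chain. C4 is joined by a single bond to C7, and C7 by a double bond to C6. That double bond is drawn trans. C6 carries one hydrogen and an ortho-fluorophenyl group. The product, `[CH2:4]=[CH:7][C@@H:6]([B:1](C)C)c1ccccc1F`, also has three carbon partners on B1: the two methyl groups and now C6. The boron atom passes from C4 to C6, the other end of the three-carbon chain. C7-C6 drops to a single bond, and C4-C7 rises to a double bond. C4 is then a terminal methylene group with two hydrogens and no bond to boron. C6 in the product has four different partners, namely B1, C7, one hydrogen and the ortho-fluorophenyl group, and it is drawn as a stereocentre with a defined configuration.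

Both levels are run on one set of geometries, from B3LYP-D3(BJ)/def2-SVP; each reaction energy is taken between the reactant and the product, each at its lowest located minimum; the energies are electronic, in the gas phase. For this step the calculation gives a reaction energy of 5.4 kcal/mol at B3LYP/def2-SVP and of 2.8 kcal/mol at B3LYP-D3(BJ)/def2-SVP, a shift of -2.6 kcal/mol. Within the class, over 211 counted steps, the shift has its median at -1.9 kcal/mol; -2.9 kcal/mol to -0.8 kcal/mol holds eight of ten; this step, one of those counted, lies inside that span. Given a further step of the class, its reaction energy at B3LYP/def2-SVP less 1.9 kcal/mol stands for the one at B3LYP-D3(BJ)/def2-SVP, give or take 1.1 kcal/mol (how far the span above reaches from its median); it is the shift's spread that the margin measures: how near either level comes to the true value is another matter. Worked on this step, 5.4 kcal/mol less 1.9 kcal/mol makes 3.5 kcal/mol; the value computed at B3LYP-D3(BJ)/def2-SVP is 2.8 kcal/mol; 0.7 kcal/mol apart, inside the margin.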